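`C[C:9](=[CH2:8])[CH-:1][N+:3](c1ccc(Cl)cc1)=[CH2:5]>>C[C:9]1=[CH:1][N:3](c2ccc(Cl)cc2)[CH2:5][CH2:8]1`

`C[C:9](=[CH2:8])[CH-:1][N+:3](c1ccc(C#N)cc1)=[CH2:5]>>C[C:9]1=[CH:1][N:3](c2ccc(C#N)cc2)[CH2:5][CH2:8]1`

The pair shown is made of two reactions of a single class: from left to right as drawn, a 1,5-electrocyclisation of a C-vinyl azomethine ylide each time.

The 4-chlorophenyl member and the 4-cyanophenyl member share one open chain on the left-hand side, C8, C9, C1, N3, C5, and in both the methyl group stands on C9. In that chain C9 and C8 are joined by a double bond, as are N3 and C5, while C1 carries a formal negative charge and N3 a formal positive charge. On the right-hand side of each reaction stands a neutral molecule with a five-membered ring. That ring runs through N3, C5, C8, C9 and C1. The bond that the right-hand side has and the left-hand side has not is C5-C8, which closes the ring. C9-C8 drops to a single bond, N3-C5 drops to a single bond, and C1-C9 rises to a double bond. No pair of atoms bonded on the left-hand side is unbonded on the right-hand side. The one group that is changed is the aryl group on N3: 4-chlorophenyl in one member, 4-cyanophenyl in the other. It stands on N3 on both sides, directly on an atom whose bond to C5 changes. The chlorine atom or the cyano group lies further off, on the ring carbon opposite the one bonded to N3.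

One definition serves both members: right-hand side less left-hand side, taken between the reactant and the product, each at its lowest located minimum; what is compared throughout is the reaction energy at B3LYP-D3(BJ)/def2-SVP in the gas phase; two reaction energies within 1.0 kcal/mol of each other are too close to call; otherwise the more negative one is named as the lower; the four numbers rest on the structures optimised at B3LYP-D3(BJ)/def2-SVP, on which the harmonic frequencies are computed at the same level; free energy is meant at 298.15 K, with each molecule as an ideal gas at 1 atm.

In electronic energy the 4-chlorophenyl member shows a reaction energy of -45.9 kcal/mol, the 4-cyanophenyl member one of -49.7 kcal/mol; the two differ by 3.8 kcal/mol, with the 4-cyanophenyl member the lower.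

For the reaction energy in free energy the calculation returns -44.2 kcal/mol for the 4-chlorophenyl member and -46.9 kcal/mol for the 4-cyanophenyl member; the two differ by 2.7 kcal/mol, with the 4-cyanophenyl member the lower.

Subtracting the 4-chlorophenyl member's reaction energy from the 4-cyanophenyl member's gives the energy of a formal exchange: the 4-cyanophenyl member's reaction forwards, the 4-chlorophenyl member's backwards.

The shifts from electronic energy to free energy are +1.7 kcal/mol (the 4-chlorophenyl member) and +2.8 kcal/mol (the 4-cyanophenyl member): the difference goes from -3.8 kcal/mol to -2.7 kcal/mol, a change of 1.1 kcal/mol.

In this class, where 122 pairs of 78 reactions are counted, signs aside, the median is 2.7 kcal/mol for a reaction energy's shift and 0.3 kcal/mol for a difference's change, and 0.9 kcal/mol bounds the change in eight pairs out of ten; of 107 pairs with a lower member in electronic energy, that member is still the lower in free energy in 100, the other one in none, and the call is too close in 7; this pair is part of that count.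

For a pair of the class that was not counted, take the difference in free energy to be its value in electronic energy: within 0.9 kcal/mol of that value eight times out of ten; in 100 of the 107 ranked pairs the lower member stays the same; single reaction energies are shifted at least twice as much, 2.7 kcal/mol against 0.3 kcal/mol in the median; the accuracy of the harmonic treatment is not what these counts test.

This pair: a change of 1.1 kcal/mol in the difference, outside the 0.9 kcal/mol that covers eight pairs in ten; in electronic energy as in free energy, the lower reaction energy belongs to the 4-cyanophenyl member.

How often such an estimate holds was counted on some computed cases of the class; for further cases it may hold less often.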